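`[CH3:9][OH:6].Clc1ccc([N:3]=[CH2:2])cc1`

Which of the bonds H9-C2, H6-N3, H9-C9 and O6-H6 are made and which are broken in `[CH3:9][OH:6].Clc1ccc([N:3]=[CH2:2])cc1>>[CH2:9]=[O:6].Clc1ccc([NH:3][CH3:2])cc1`?

As drawn, from left to right, this step is an uncatalysed transfer of two hydrogens from an alcohol to an imine.

H9-C2 and H6-N3 are the new bonds on the product side. H9-C9 and O6-H6 are gone. H9 passes from C9 to C2, and H6 passes from O6 to N3.

What are the two molecules on the left? One is methanol, `[CH3:9][OH:6]`, in which C9 carries H9, two further hydrogens and O6, and O6 carries H6. The other is the imine `[CH2:2]=[N:3]c1ccc(Cl)cc1`, whose C2 is a methylene end, double-bonded to N3. N3 bears a benzene ring with a chlorine atom para to it.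

What stands on the right? One product is formaldehyde, `[CH2:9]=[O:6]`, in which C9-O6 rises to a double bond. The other is the secondary amine `[CH3:2][NH:3]c1ccc(Cl)cc1`, in which C2-N3 drops to a single bond. C2 is now a methyl carbon with the former H9 among its three hydrogens, and N3 carries the former H6, C2 and the chlorinated ring.

How many neighbours does each heavy reacting atom have on the two sides? C9 has four on the left and three on the right, and O6 has two and one. C2 has three and four, and N3 has two and three.

Reaction energies are differences between the separate, relaxed molecules of the two sides; the geometries come from B3LYP-D3(BJ)/def2-SVP and stay the same at both levels; all energies are electronic energies in the gas phase.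

This step's reaction energy reads -9.2 kcal/mol at B3LYP-D3(BJ)/def2-SVP and -6.0 kcal/mol at B3LYP-D3(BJ)/def2-TZVP: the reaction energy shifts by +3.2 kcal/mol.

For this class (168 counted steps), shifts run from +1.2 kcal/mol to +3.2 kcal/mol in eight cases of ten, with a median of +2.1 kcal/mol; this step, one of those counted, lies at the upper end of that span.

On a further step of the class, the estimate of the reaction energy at B3LYP-D3(BJ)/def2-TZVP is the value at B3LYP-D3(BJ)/def2-SVP plus 2.1 kcal/mol, allowing 1.1 kcal/mol, that span's farthest reach from its median; the margin is on the shift between the two levels alone, not on how accurate either level is.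

On this step: -9.2 kcal/mol plus 2.1 kcal/mol gives -7.1 kcal/mol; at B3LYP-D3(BJ)/def2-TZVP the calculation gives -6.0 kcal/mol, 1.1 kcal/mol away, inside the margin.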